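How high is the barrier of this step, and which of the possible numbers deserves the name?

Start with the groups on the reacting atoms in `COC(=O)[N-:3]/[N+:9](C)=[N:2]/C.C[C:5]#[C:7]C(F)F>>COC(=O)[N:3]1[N:9](C)[N:2](C)[C:7](C(F)F)=[C:5]1C`. N3 carries the ester group and the formal negative charge. N9 carries a methyl group and the formal positive charge, and N2 carries a methyl group as well. On the alkyne, C5 carries a methyl group and C7 carries the difluoromethyl group.

As drawn, from left to right, this step is a 1,3-dipolar cycloaddition of an azimine to an alkyne.

Two bonds form, N2-C7 and N3-C5. The drawn product holds a five-membered ring of three nitrogens and two carbons.

From these structures one would expect the substituents on both ends of the dipole and of the alkyne to raise the cost of distorting them toward each other. The forecaster reasoned that the azimine would be a reactive dipole. It argued that the difluoromethyl group would draw electron density from the alkyne and that this would lower the barrier. It concluded that these lowering effects would be the stronger ones. The forecaster expected the new nitrogen-carbon bonds to outweigh the pi bonds consumed. It reasoned, mistakenly, that electrons delocalized over the new ring would add stabilization; in fact the ring is not aromatic and has only local conjugation. In the forecaster's view, weak nitrogen-nitrogen single bonds in the ring should temper that gain, and the loss of the dipole should temper it too. The step should still run downhill.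

Now for the numbers. Barriers are counted from the complex of the two partners; unless something else is named they are given in electronic energy, in the gas phase, at ωB97M-V/def2-TZVP//B3LYP-D3(BJ)/def2-SVP.

The calculation finds a barrier in electronic energy above the complex of the two partners at ωB97M-V/def2-TZVP//B3LYP-D3(BJ)/def2-SVP in the gas phase that comes to 20.7 kcal/mol. On this figure, the blind forecast of 19.0 kcal/mol for the barrier in electronic energy above the complex of the two partners at ωB97M-V/def2-TZVP//B3LYP-D3(BJ)/def2-SVP in the gas phase came out 1.7 kcal/mol too low, which counts as a hit.

Now climb the ladder of corrections. First on it stands a barrier in electronic energy with zero-point energy above the complex of the two partners at ωB97M-V/def2-TZVP//B3LYP-D3(BJ)/def2-SVP in the gas phase that comes to 20.9 kcal/mol. Going from electronic energy to electronic energy with zero-point energy at B3LYP-D3(BJ)/def2-SVP in the gas phase moves the barrier, counted from the complex of the two partners, by 0.2 kcal/mol, which counts as about the same.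

Next stands a barrier in enthalpy above the complex of the two partners at ωB97M-V/def2-TZVP//B3LYP-D3(BJ)/def2-SVP in the gas phase that comes to 19.8 kcal/mol. Going from electronic energy to enthalpy at B3LYP-D3(BJ)/def2-SVP in the gas phase moves the barrier, counted from the complex of the two partners, by 0.8 kcal/mol, which counts as about the same.

Third comes a barrier in free energy (harmonic, 1 atm) above the complex of the two partners at ωB97M-V/def2-TZVP//B3LYP-D3(BJ)/def2-SVP in the gas phase that comes to 24.1 kcal/mol. Going from electronic energy to free energy (harmonic, 1 atm) at B3LYP-D3(BJ)/def2-SVP in the gas phase raises the barrier, counted from the complex of the two partners, by 3.4 kcal/mol.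

The treatment of the low modes gives a barrier in free energy (low modes after Grimme, 1 atm) above the complex of the two partners at ωB97M-V/def2-TZVP//B3LYP-D3(BJ)/def2-SVP in the gas phase that comes to 22.7 kcal/mol. Going from electronic energy to free energy (low modes after Grimme, 1 atm) at B3LYP-D3(BJ)/def2-SVP in the gas phase raises the barrier, counted from the complex of the two partners, by 2.0 kcal/mol.

A standard state names the reference concentration or pressure to which a free energy refers, and for a dissolved species that reference is a fixed molar concentration. With that reference the ladder shows a barrier in free energy (harmonic, 1 M) above the complex of the two partners at ωB97M-V/def2-TZVP//B3LYP-D3(BJ)/def2-SVP in the gas phase that comes to 24.1 kcal/mol, and beside it stands a barrier in free energy (low modes after Grimme, 1 M) above the complex of the two partners at ωB97M-V/def2-TZVP//B3LYP-D3(BJ)/def2-SVP in the gas phase that comes to 22.7 kcal/mol.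

Where does the step lead? The path shows a reaction energy of -45.2 kcal/mol in electronic energy between the minima at the two ends of the path at B3LYP-D3(BJ)/def2-SVP in the gas phase. The calculation also has a reaction energy of -47.1 kcal/mol in electronic energy between the minima at the two ends of the path at ωB97M-V/def2-TZVP//B3LYP-D3(BJ)/def2-SVP in the gas phase. The blind forecast of -46.0 kcal/mol for the reaction energy in electronic energy between the minima at the two ends of the path at ωB97M-V/def2-TZVP//B3LYP-D3(BJ)/def2-SVP in the gas phase came out 1.1 kcal/mol too high, which counts as a hit.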